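`CO[CH2:2][C@@H:3](C)[O:5][CH:8]=[O:1]`

One group separates the two esters: C3 carries a methoxymethyl group in `CO[CH2:2][C@@H:3](C)[O:5][CH:8]=[O:1]` and a cyanomethyl group in `C[C@H:3]([CH2:2]C#N)[O:5][CH:8]=[O:1]`. The methyl group and the formate oxygen O5 on C3 are common to both. Each ester splits into an alkene and formic acid, drawn here for the methoxymethyl member: `CO[CH2:2][C@@H:3](C)[O:5][CH:8]=[O:1]>>CO/[CH:2]=[CH:3]\C.[O:5]=[CH:8][OH:1]`. H2 passes from C2 to the carbonyl oxygen O1 within a ring of six reacting atoms. H2-O1 forms, H2-C2 breaks, C3-O5 breaks, C2-C3 and O5-C8 rise to double bonds and C8-O1 drops to a single bond. The varied part reaches the reacting atoms: the methoxy or cyano group stands on C2, the atom that gives up H2.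

What has to be known? Does the swap alter the barrier at all, and does it alter how the bonds move?

Any energy needs its terms fixed: the level is ωB97M-V/def2-TZVP//B3LYP-D3(BJ)/def2-SVP in the gas phase and the energies are given in electronic energy, unless something else is named; a barrier is counted from the reactant at its lowest located minimum. In the calculation, going from the methoxymethyl member to the cyanomethyl member lowers the barrier in electronic energy above the reactant at its lowest located minimum at ωB97M-V/def2-TZVP//B3LYP-D3(BJ)/def2-SVP in the gas phase by 5.5 kcal/mol, from 51.7 kcal/mol to 46.2 kcal/mol.

A barrier is one number for each member; the bonds at the transition state have to be examined one at a time. They need a measure: by bond order is meant the Wiberg bond order in the IAO basis, by charge the IAO charge, at B3LYP-D3(BJ)/def2-SVP. Where does each transition state lie between the two ends of its step? The transition state is central in both members.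

Start at the changed atom: how far has H2-C2 come? The calculation has it that the share of its change in bond order that H2-C2 has made at the transition state of the cyanomethyl member, 58%, is larger than that at the transition state of the methoxymethyl member, 46%. And H2-O1, at the other end of the moving hydrogen? Here the share of its change in bond order that H2-O1 has made at the transition state of the methoxymethyl member, 40%, is smaller than that at the transition state of the cyanomethyl member, 54%. What of C3-O5, on the neighbouring carbon? For this bond, the share of its change in bond order that C3-O5 has made at the transition state of the cyanomethyl member, 51%, is smaller than that at the transition state of the methoxymethyl member, 69%.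

How do the bonds stand against each other within one member? C3-O5 is further along than H2-O1 at the transition state of the methoxymethyl member, and at the transition state of the methoxymethyl member, C3-O5 is further along than H2-C2. Turning to the cyanomethyl member, H2-C2 and H2-O1 are about equally far along at the transition state of the cyanomethyl member.

Where does the charge sit? At C2, the carbon with the varied group, the charge on C2 at the transition state of the cyanomethyl member, -0.40 e, is more negative than that at the transition state of the methoxymethyl member, -0.10 e. On the departing oxygen, the charge on O5 at the transition state of the cyanomethyl member, -0.42 e, is more positive than that at the transition state of the methoxymethyl member, -0.49 e. On the moving hydrogen, the charge on H2 at the transition state of the methoxymethyl member, 0.25 e, is more negative than that at the transition state of the cyanomethyl member, 0.30 e.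

How do the two steps end? The calculation finds that the reaction energy in electronic energy between the separate, relaxed molecules of the two sides at ωB97M-V/def2-TZVP//B3LYP-D3(BJ)/def2-SVP in the gas phase for the methoxymethyl member, 16.0 kcal/mol, and that for the cyanomethyl member, 16.8 kcal/mol, are about the same.

One atom remains. At O1, the oxygen receiving H2, the charge on O1 at the transition state of the cyanomethyl member, -0.43 e, is more positive than that at the transition state of the methoxymethyl member, -0.49 e.

Does the barrier go with the charge on O1 at the transition state?

In this pair the lower barrier in electronic energy above the reactant at its lowest located minimum at ωB97M-V/def2-TZVP//B3LYP-D3(BJ)/def2-SVP in the gas phase goes with the less negative charge on O1 at the transition state.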